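Start with what the forecaster could see, and what stayed hidden. It had the two drawn molecules, the product, the list of bonds that change, and the question; it had no computed number at all. You are in the same position for the next few minutes, so look at the drawing with me: `C[N:7]=[N+:3]=[N-:5].CC(=O)O[C:9]1=[CH:8]CCC1>>CC(=O)O[C@:9]12CCC[C@H:8]1[N:5]=[N:3][N:7]2C`.

Who is who? Partner A is `C[N:7]=[N+:3]=[N-:5]`, which bears N3, N5 and N7, and partner B is `CC(=O)O[C:9]1=[CH:8]CCC1`, which bears C8 and C9. In partner A three nitrogen atoms stand in a chain, N7 carries a methyl group, N3 in the middle carries the formal positive charge and N5 at the end the formal negative one. In partner B a five-membered carbon ring holds the double bond from C8 to C9, and C9 carries the acetoxy group through its oxygen. What has to happen? N7-C9 forms and N5-C8 forms, and nothing is marked as breaking. The product has a new five-membered ring fused to the old one.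

Now the reasoning from the structures alone. The forecaster reasoned that the oxygen on C9 would push electron density toward C8, and that the acyl group would take part of that push away. It thought C8 should be the nucleophilic carbon of the double bond. It reasoned that N5 should be the electrophilic end of the nitrogen chain, since the positive charge is drawn on the neighbouring N3. From this pairing the forecaster expected N5-C8 to be the shorter of the two new contacts at the saddle point, and expected N7-C9 to be the longer one. For the energy, the forecaster expected the acetoxy group and the ring to help somewhat, and expected the fully substituted carbon and the methyl group on N7 to cost something back. For the look of the saddle point, the forecaster judged that both contacts would still be long while the new ring would already be shaped, so it guessed a position midway between the two sides.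

Does the path have any stop on the way? According to the calculation, the path runs in one stage, and the saddle point, where the reacting atoms form a ring of five, carries a single imaginary frequency of 389i cm-1.

Take the geometry next, one bond at a time. The optimised saddle point has N7-C9 measuring 2.21 Å at the transition state. On this contact, the forecast of 2.35 Å for N7-C9 came out 0.14 Å too long, which counts as a hit. The other contact appears as N5-C8 measuring 2.12 Å. The forecast of 2.05 Å for N5-C8 came out 0.07 Å too short, which counts as a hit.

How high is the climb? You need a convention before any energy means something: energies are given in electronic energy at B3LYP-D3(BJ)/def2-TZVP//B3LYP-D3(BJ)/def2-SVP in the gas phase, unless something else is named, and a barrier is counted from the separated molecules. Look at several methods side by side: keeping the structures of the saddle point and of the minima on both sides as B3LYP-D3(BJ)/def2-SVP gave them, the barrier in electronic energy above the separated molecules in the gas phase is 10.5 kcal/mol at B3LYP-D3(BJ)/def2-SVP, 18.8 kcal/mol at B3LYP/6-31G(d), 16.1 kcal/mol at ωB97X-D/6-311+G(d,p), 19.6 kcal/mol at ωB97X-D/def2-TZVP and 15.3 kcal/mol at B3LYP-D3(BJ)/def2-TZVP. The value to carry on with is a 15.3 kcal/mol barrier in electronic energy above the separated molecules at B3LYP-D3(BJ)/def2-TZVP//B3LYP-D3(BJ)/def2-SVP in the gas phase. For the height, then, the blind forecast of 18.5 kcal/mol for the barrier in electronic energy above the separated molecules at B3LYP-D3(BJ)/def2-TZVP//B3LYP-D3(BJ)/def2-SVP in the gas phase came out 3.2 kcal/mol too high.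

One question is left: where along the way does the saddle point stand? A word on the yardstick: bond orders are Wiberg bond orders in the IAO basis and charges are IAO charges, at B3LYP-D3(BJ)/def2-SVP. Bond by bond, N7-C9 has made 28% of its change in bond order at the transition state, and N5-C8 has made 37% of its change in bond order. Computed over both, on average the two forming bonds stand at 32% of their change in bond order. As to the place of the saddle point, the blind forecast that the transition state would be central does not hold: the saddle point is early.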